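In `CCC(=O)[N-:3][N+:5](C)=[CH2:8]`, N3 carries the acyl group and a formal negative charge, while N5 carries a methyl group and a formal positive charge. N3 and N5 are bonded to each other, and N5 is doubly bonded to C8, a methylene end. In `C[C:9]#[CH:1]`, C1 is the terminal alkyne carbon with its hydrogen, and C9 bears the methyl group. The reacting ends of the first molecule are N3 and C8, and the two alkyne carbons can receive them in two ways.

The path called substituted carbon at nitrogen forms C8-C1 and N3-C9, as drawn in `CCC(=O)[N-:3][N+:5](C)=[CH2:8].C[C:9]#[CH:1]>>CCC(=O)[N:3]1[N:5](C)[CH2:8][CH:1]=[C:9]1C`, and its product `CCC(=O)[N:3]1[C:9](C)=[CH:1][CH2:8][N:5]1C` has the methyl-bearing ring carbon bonded to N3. The path called substituted carbon at carbon forms C8-C9 and N3-C1, as drawn in `CCC(=O)[N-:3][N+:5](C)=[CH2:8].C[C:9]#[CH:1]>>CCC(=O)[N:3]1[N:5](C)[CH2:8][C:9](C)=[CH:1]1`, and its product `CCC(=O)[N:3]1[CH:1]=[C:9](C)[CH2:8][N:5]1C` has the methyl-bearing ring carbon bonded to C8. Each product holds a five-membered ring. On each path C8-N5 drops to a single bond and C1-C9 drops from a triple to a double bond.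

From the structures the forecaster reasoned that the acyl group would draw density from N3 and, mistakenly, that this would leave the nucleophilic character at C8, whereas the nucleophilic end of this azomethine imine is N3. It thought that C8 should meet the accessible terminal C1, with the methyl group on C9 stabilizing positive charge there. For C8-C9 and N3-C1 the forecaster expected that the methyl group on C9 would be pressed against the hydrogens of C8 and the methyl group on N5. That path should also leave developing positive charge on the unsubstituted C1. Both effects should raise its barrier. The forecaster expected that the substituted carbon at nitrogen path would have the lower barrier, and it guessed a size for the gap.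

The level is ωB97M-V/def2-TZVP//B3LYP-D3(BJ)/def2-SVP in the gas phase, the energies are given in electronic energy and a barrier is counted from the separated molecules, unless something else is named. As for the order of the two barriers, the blind forecast that the substituted carbon at nitrogen path would have the lower barrier holds: the barrier in electronic energy above the separated molecules at ωB97M-V/def2-TZVP//B3LYP-D3(BJ)/def2-SVP in the gas phase on the substituted carbon at carbon path, 15.1 kcal/mol, is higher than that on the substituted carbon at nitrogen path, 13.7 kcal/mol. The blind forecast of 2.0 kcal/mol for the gap by which the substituted carbon at nitrogen path would lie below the other, both barriers taken in electronic energy above the separated molecules at ωB97M-V/def2-TZVP//B3LYP-D3(BJ)/def2-SVP in the gas phase, came out 0.6 kcal/mol too large, which counts as a hit. In the calculation, the substituted carbon at nitrogen path is favoured over the substituted carbon at carbon path, of the paths computed, and the barrier in electronic energy above the separated molecules at ωB97M-V/def2-TZVP//B3LYP-D3(BJ)/def2-SVP in the gas phase of the substituted carbon at nitrogen path lies 1.4 kcal/mol below that of the substituted carbon at carbon path.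

For the bonds at the two saddle points, bond orders are Wiberg bond orders in the IAO basis, at B3LYP-D3(BJ)/def2-SVP. At the saddle point where C8 meets C1, C8-C1 stands at 34% of its change in bond order at the transition state of the substituted carbon at nitrogen path, and N3-C9 stands at 19% of its change in bond order. At the saddle point where C8 meets C9, C8-C9 stands at 29% of its change in bond order at the transition state of the substituted carbon at carbon path, and N3-C1 stands at 22% of its change in bond order. Set side by side, the mean share of their change in bond order that the two forming bonds have made at the transition state of the substituted carbon at carbon path, 25%, and that at the transition state of the substituted carbon at nitrogen path, 26%, are about the same. On the place of the saddle points along the paths, the transition state is early in both paths. The balance between the two forming bonds comes next: the synchronicity at the transition state of the substituted carbon at carbon path, 0.86, is larger than that at the transition state of the substituted carbon at nitrogen path, 0.72.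

On the product side, the reaction energy in electronic energy between the separate, relaxed molecules of the two sides at ωB97M-V/def2-TZVP//B3LYP-D3(BJ)/def2-SVP in the gas phase on the substituted carbon at nitrogen path, -63.0 kcal/mol, is lower than that on the substituted carbon at carbon path, -59.6 kcal/mol. For the level used for the geometries, the barrier in electronic energy above the separated molecules at B3LYP-D3(BJ)/def2-SVP in the gas phase on the substituted carbon at nitrogen path, 8.6 kcal/mol, is lower than that on the substituted carbon at carbon path, 10.4 kcal/mol.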